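`O=c1o[cH:2][cH:5][cH:7][cH:9]1.Fc1c(F)c(F)c([CH:6]=[CH2:4])c(F)c1F>>O=C1O[C@H:2]2[CH:5]=[CH:7][C@@H:9]1[CH2:4][C@H:6]2c1c(F)c(F)c(F)c(F)c1F`

`O=c1o[cH:2][cH:5][cH:7][cH:9]1.C1CC1[CH:6]=[CH2:4]>>O=C1O[C@H:2]2[CH:5]=[CH:7][C@@H:9]1[CH2:4][C@H:6]2C1CC1`

Each of the two reactions drawn here, read from left to right, is a Diels-Alder reaction of a 2-pyrone with an alkene.

What stays the same in both reactions is the pyrone, a six-membered ring of one oxygen and five carbons, one of them a carbonyl carbon. Within it, a chain of four ring carbons runs from C2, bonded to the ring oxygen, through C5 and C7 to C9, bonded to the carbonyl carbon. The alkene in each reaction has a double bond between C4 and C6, and C4 is a methylene end that carries no group. In the pentafluorophenyl member and the cyclopropyl member alike, two bonds form, C9-C4 and C2-C6, and no bond breaks. C7-C5 rises to a double bond. C9-C7 drops to a single bond. C5-C2 drops to a single bond. C4-C6 drops to a single bond. The one group that is changed stands on C6, an atom that gains a bond. In the pentafluorophenyl member it is a benzene ring bearing five fluorine atoms, bonded to C6 through its remaining ring carbon. In the cyclopropyl member it is a ring of three carbons, bonded to C6 through one of them. Each product is a bridged bicyclic lactone with C2 and C9 as bridgeheads, joined by three bridges of two atoms each: the ring oxygen with the carbonyl carbon, C5 with C7, and C6 with C4.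

The two barriers have one kind of zero: the separated molecules; the level and the medium stay the same throughout: B3LYP-D3(BJ)/def2-SVP, in the gas phase; at 1.0 kcal/mol or less a gap counts as too close to call; the geometries come from B3LYP-D3(BJ)/def2-SVP for both kinds of energy, the harmonic frequencies from the same level; the free energies are for 298.15 K, each molecule taken as an ideal gas at 1 atm; at the saddle point the two molecules move as one: of two molecules' translation and rotation only one molecule's is left, and the free energy counts that loss where the electronic energy does not. In electronic energy, the pentafluorophenyl member has a barrier of 15.5 kcal/mol and the cyclopropyl member one of 17.6 kcal/mol; the pentafluorophenyl member's is the lower by 2.1 kcal/mol. The barriers in free energy are 30.6 kcal/mol for the pentafluorophenyl member and 32.3 kcal/mol for the cyclopropyl member; the gap is 1.7 kcal/mol, and the lower barrier is the pentafluorophenyl member's. The change from electronic energy to free energy moves the pentafluorophenyl member's barrier by +15.1 kcal/mol and the cyclopropyl member's by +14.7 kcal/mol; taken as the cyclopropyl member's barrier less the pentafluorophenyl member's, the gap is +2.1 kcal/mol in electronic energy and +1.7 kcal/mol in free energy, a move of 0.4 kcal/mol. For the 178 pairs counted in this class, which 125 reactions make up, a gap moves by 0.4 kcal/mol in the median where a barrier moves by 15.0 kcal/mol (sizes alone), and by 0.7 kcal/mol or less in eight pairs of ten; among the 128 pairs with a called gap in electronic energy the order is the same in free energy for 116, the other way round for 1 and too close to call for 11; this pair is one of those counted. Turning to a further pair of the class, what the gap is in electronic energy serves as the estimate in free energy, and 0.7 kcal/mol is what eight of ten keep within; against a gap's 0.4 kcal/mol, a barrier's own median move is 15.0 kcal/mol: twice as much or more; what is counted is how the change of the kind of energy carries through a pair, not the error of the harmonic treatment. Here the gap moves by 0.4 kcal/mol and so lies within the 0.7 kcal/mol that eight of ten keep; the pair's order holds: the pentafluorophenyl member has the lower barrier in electronic energy and in free energy.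

How often such an estimate holds was counted on some computed cases of the class; for further cases it may hold less often.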